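How high is the barrier in each of these two molecules? I turn to the drawings for a start. I begin with compound P: `O=c1[c:1](=[O:6])[c:10](-[c:8]2[c:7](-[c:4]3ccc(CNc4cc(C(F)(F)F)cc5c4CCCC5)c[cH:2]3)ccc[cH:11]2)[c:3]1[OH:9]`. Beside it I put compound Q: `Cc1cc(=O)[cH:22][c:12](-[c:13]2[c:14](-[c:18]3[c:17](=[O:20])oc(/C=C/c4ccc(O)c(O)c4)c[c:23]3[OH:19])[cH:16]c(O)c(O)[cH:21]2)o1`. The step, each time, is the passage of two joined aromatic rings through a common plane. I read the labels with care. In both, one end of the axis is a benzene ring. The other end is where they part. C10-C8 joins that benzene ring to a four-membered ring. C14-C18 joins it to a six-membered ring with an oxygen in the ring. OrbMol v2 (a neural network potential) provided both geometries and energies. I take the first drawing now and walk around its axis. Of the four atoms beside the axis of compound P, C7 bears an aryl ring, C11 bears a hydrogen, C3 bears a hydroxy group and C1 bears a carbonyl oxygen. The ring on C7 carries a chain through a nitrogen to a fused pair of rings, and that pair bears a trifluoromethyl group. Going through the plane brings C3 of compound P past C11 and C1 past C7. The twist about C10-C8 of compound P goes from about 40° before the turn to 4° in the transition state and to about 35° after the turn. The torsion C3-C10-C8-C7 of compound P is -177° in the transition state. C10-C8 of compound P stays at 1.46 Å throughout. At the transition state, where C3 of compound P meets C11, O9···H11 is down to 2.30 Å. Where C1 of compound P passes C7, the nearest approach is O6···C4 at 2.95 Å. C7-C4 of compound P turns as well on the way. Gas-phase electronic energy is meant, measured from the starting minimum. I write down a barrier of 3.6 kcal/mol for compound P. Each barrier comes from one starting conformer only. The second minimum of compound P sits 1.9 kcal/mol above the first. I also note a barrier of 1.7 kcal/mol for the way back of compound P. I pause to recall where these numbers come from. The potential was trained to match ωB97M-V in def2-TZVPD. Now I walk around the second axis. Next to the axis of compound Q, C16 bears a hydrogen, C13 bears an aryl ring, C17 bears a carbonyl oxygen and C23 bears a hydroxy group. The aryl ring on C13, joined through C12, is a six-membered ring with a ring oxygen and a methyl group. The benzene ring of the axis also bears two hydroxy groups. At the saddle point C13 of compound Q faces C17 and C16 faces C23. The twist about C14-C18 of compound Q is about 60° before the turn, 10° in the transition structure and about 55° after the turn. The torsion C13-C14-C18-C23 of compound Q measures 168° at the saddle. C14-C18 of compound Q reads 1.50 Å at the transition state, against 1.48 Å before the turn and 1.48 Å after the turn. Where C13 of compound Q passes C17, C12···O20 closes to 2.50 Å at the saddle. Where C16 of compound Q passes C23, H16···O19 closes to 2.00 Å at the saddle point. The group joined through C12-C13 of compound Q turns as well. My second figure is a barrier of 17.8 kcal/mol for compound Q. The end of compound Q lies at 0.6 kcal/mol against the start, which counts as level. I set the two results side by side. Compound P passes over a barrier 14.2 kcal/mol lower than that of compound Q. I look again at the rest of each drawing, out along the chains and rings. These molecules differ in more than the groups beside the axis. Last, I think over the paths I have in hand. A single way over the top was computed for each molecule, and more may exist.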